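Five reacting atoms make up the ring in which the bonds change at the saddle point, and the drawn reaction names them: `[CH2:4]=[N+:6]=[N-:9].C1[CH:2]=[CH:7]1>>C1[C@H:2]2[CH2:4][N:6]=[N:9][C@@H:7]12`. On the left stands `[CH2:4]=[N+:6]=[N-:9]`, diazomethane, a chain of three heavy atoms: C4 is the carbon end, N6 is the middle atom with a formal plus charge, and N9 is the terminal nitrogen with a formal minus charge. Its partner is `[CH:7]1=[CH:2]C1`, cyclopropene, a three-membered ring whose double bond runs between C2 and C7. The third ring atom is a methylene carbon with no label, and it keeps both of its ring bonds as drawn.

Now follow the two ends of the chain. C4 bonds to C2 and N9 bonds to C7, so two new bonds join the partners. C2-C7 drops to a single bond and stays in place as the edge shared by the two rings of the product. C4-N6 drops to a single bond as well. The product, `[CH2:4]1[N:6]=[N:9][C@H:7]2C[C@@H:2]12`, has a five-membered ring of C2, C4, N6, N9 and C7, fused to the three-membered ring that cyclopropene brought along. Both formal charges are gone from the drawing, and the two nitrogens now sit side by side inside the ring. Nothing leaves in this step: every atom of the two partners ends up in the one product, and no hydrogen changes its place. For anyone planning to use this addition, the plain question is how high the pass to that bicycle is.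

No structure was relaxed in a solvent: each number there rests on single points at the gas-phase geometries and is set against the gas phase; energies are electronic, at B3LYP-D3(BJ)/def2-SVP, the barrier counted from the complex of the two partners; 0.5 kcal/mol or less counts as about the same. In the calculation, joining the two partners takes a barrier of 10.2 kcal/mol in the gas phase. Acetonitrile leaves the barrier unchanged to the tenth of a kcal/mol in the conductor-like model and lowers it by 0.2 kcal/mol in SMD: both count as about the same as in the gas phase. Toluene leaves the barrier unchanged to the tenth of a kcal/mol in the conductor-like model and leaves it unchanged to the tenth of a kcal/mol in SMD: both count as about the same as in the gas phase. In the conductor-like model the barrier comes out about the same in acetonitrile and in toluene: 0.0 kcal/mol apart. Charges are IAO charges. The labelled atoms are C4, N6 and N9 of the diazo chain and C2 and C7 of the small ring; at them C4-C2 and N9-C7 form, C4-N6 and C2-C7 drop to single bonds, and N6-N9 is drawn double on both sides of the arrow. Signs aside, the labelled atoms bear 0.16 e less charge at the transition state than at the reactant end of the path. In every 100 steps computed alike whose labelled atoms bear over 0.10 e less charge, signs aside, at the transition state, acetonitrile in the conductor-like model lowers the barrier in 31, raises it in 33 and leaves it about the same in 36: this step belongs to the 36 with about the same barrier; in SMD acetonitrile leaves this step's barrier about the same.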